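Start with the bonds, class. In `[BH3-:5][NH3+:2]` boron carries H5 and nitrogen carries H2, and the aldehyde `N#Cc1cccc(C[CH:1]=[O:6])c1` offers C1 and O6 to receive them. B5-H5 breaks and H5-C1 forms. H2-N2 breaks and H2-O6 forms. C1-O6 drops to a single bond. That makes two bonds formed and two broken, and the products are `BN` and the alcohol `N#Cc1cccc(CCO)c1`. The cyano group and the ring stand on none of these lists. All of this belongs to one step with one saddle point.

What do you want to know about that saddle point? How high is the barrier? From which starting point do you count it? Does the figure stay the same when you change the level of theory? Notice that these are three separate questions about a single structure.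

You need a convention before any figure means anything: energies are given in electronic energy at ωB97M-V/def2-TZVP//B3LYP-D3(BJ)/def2-SVP in the gas phase, unless something else is named, and a barrier is counted from the separated molecules. In the calculation, this step has a barrier in electronic energy above the separated molecules at ωB97M-V/def2-TZVP//B3LYP-D3(BJ)/def2-SVP in the gas phase that comes to 0.8 kcal/mol.

Is there a second starting point? The two partners can also meet before they react. Counted that way, the step has a barrier in electronic energy above the complex of the two partners at ωB97M-V/def2-TZVP//B3LYP-D3(BJ)/def2-SVP in the gas phase that comes to 12.8 kcal/mol.

How far apart do these two starting points lie at the level of the geometry itself? Counted from the complex of the two partners the barrier in electronic energy at B3LYP-D3(BJ)/def2-SVP in the gas phase is 14.4 kcal/mol higher than counted from the separated molecules. Keep basis-set superposition in mind: with a double-zeta basis, partners that sit close use each other's basis functions, so the complex and the saddle point both come out a few kcal/mol too low relative to the separated molecules.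

Now turn to the level of theory. What does each level make of this saddle point? Keeping the structures of the saddle point and of the minima on both sides as B3LYP-D3(BJ)/def2-SVP gave them, the barrier in electronic energy above the separated molecules in the gas phase is -6.0 kcal/mol at B3LYP-D3(BJ)/def2-SVP, 3.8 kcal/mol at B3LYP/6-31G(d), -5.3 kcal/mol at PBE0-D3(BJ)/def2-TZVP and 0.8 kcal/mol at ωB97M-V/def2-TZVP.

Take each level against the one that supplied the geometry. In electronic energy in the gas phase, the change from B3LYP-D3(BJ)/def2-SVP to B3LYP/6-31G(d)//B3LYP-D3(BJ)/def2-SVP raises the barrier, counted from the separated molecules, by 9.8 kcal/mol. And the other hybrid functional? In electronic energy in the gas phase, the change from B3LYP-D3(BJ)/def2-SVP to PBE0-D3(BJ)/def2-TZVP//B3LYP-D3(BJ)/def2-SVP moves the barrier, counted from the separated molecules, by 0.7 kcal/mol, which counts as about the same.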